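In `c1cc([C@H:4]([CH:5]=[CH2:8])[S:7][C:6]#[N:1])ccn1>>c1cc(/[CH:4]=[CH:5]/[CH2:8][N:1]=[C:6]=[S:7])ccn1`, the bond N1-C8 has to form and the bond S7-C4 has to break. As drawn, from left to right, this step is a [3,3]-sigmatropic rearrangement of an allylic cyanate or thiocyanate to an isocyanate or isothiocyanate.

On the left, C4 carries the pyridine ring, a hydrogen, the sulfur S7 and the alkene carbon C5. C5 is double-bonded to the terminal carbon C8. S7 is joined to C6, and C6 is triple-bonded to N1. On the right, N1 is bonded to C8, which is now a methylene carbon, and the chain N1, C6, S7 is an isothiocyanate group. The alkene now lies between C4 and C5, right next to the ring.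

So the other bonds in this chain have to change as well. C5-C8 drops to a single bond, and C4-C5 rises to a double bond. C6-S7 rises to a double bond, and N1-C6 goes from a triple bond to a double bond.

The calculation located the saddle point and the minima on both sides at B3LYP-D3(BJ)/def2-SVP in gas phase. At that saddle point the reacting atoms form a ring of six atoms. The other two levels, B3LYP-D3(BJ)/def2-TZVP and PBE0-D3(BJ)/def2-SVP, are single points on those structures.

A chemist holding this thiocyanate has a plain question: how high is the barrier to the rearrangement? And how far does that number differ from one level to the next?

Throughout, unless the sentence names something else, read every energy as electronic energy at B3LYP-D3(BJ)/def2-SVP in the gas phase and every barrier as measured from the reactant at its lowest located minimum.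

Start with the basis set: going from B3LYP-D3(BJ)/def2-SVP to B3LYP-D3(BJ)/def2-TZVP//B3LYP-D3(BJ)/def2-SVP, in electronic energy in the gas phase, moves the barrier, counted from the reactant at its lowest located minimum, by 1.0 kcal/mol: the two values count as about the same. Now the change of functional: going from B3LYP-D3(BJ)/def2-SVP to PBE0-D3(BJ)/def2-SVP//B3LYP-D3(BJ)/def2-SVP, in electronic energy in the gas phase, raises the barrier, counted from the reactant at its lowest located minimum, by 3.6 kcal/mol.

That leaves the barriers themselves. Level after level on the same structures (the saddle point and the minima on both sides, from B3LYP-D3(BJ)/def2-SVP), the barrier in electronic energy above the reactant at its lowest located minimum in the gas phase reads 12.7 kcal/mol at B3LYP-D3(BJ)/def2-SVP, 13.7 kcal/mol at B3LYP-D3(BJ)/def2-TZVP and 16.3 kcal/mol at PBE0-D3(BJ)/def2-SVP.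

Now the energy of the whole rearrangement, product against starting material. The geometry's own level gives a -16.5 kcal/mol reaction energy at B3LYP-D3(BJ)/def2-SVP in the gas phase, in electronic energy, between the reactant and the product, each at its lowest located minimum. The change of basis set brings a -11.6 kcal/mol reaction energy at B3LYP-D3(BJ)/def2-TZVP//B3LYP-D3(BJ)/def2-SVP in the gas phase, in electronic energy, between the reactant and the product, each at its lowest located minimum. The change of functional brings a -17.9 kcal/mol reaction energy at PBE0-D3(BJ)/def2-SVP//B3LYP-D3(BJ)/def2-SVP in the gas phase, in electronic energy, between the reactant and the product, each at its lowest located minimum. Outside that comparison, ωB97M-V/def2-TZVP, which benchmarks usually find more accurate, gives this step a barrier of 23.1 kcal/mol and a reaction energy of -7.4 kcal/mol on the same geometries.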